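I begin with the groups on the reacting atoms, and I read them off the drawing: `COC(=O)O[C:6]1=[CH:1][C@H:4]([B:9]2OCCO2)[CH:7]=[CH:2]1>>COC(=O)O[C:6]1=[CH:2][C@@H:7]([B:9]2OCCO2)[CH:4]=[CH:1]1`. The central ring is a five-membered carbon ring. C6 carries the oxygen of the methyl carbonate group. C4 carries one hydrogen and the boron atom B9. The boryl group is a five-membered ring of boron, two oxygens and two carbons. C4 has two ring neighbours, C1 and C7. Each of them carries one hydrogen. C1 is double-bonded to C6. C7 is double-bonded to C2, and C2 is joined to C6.

Now I read the right side. B9 stands on C7 there, and C4 carries only its hydrogen. The carbonate group stays on C6. So B9-C7 forms and B9-C4 breaks. In the drawing C4-C1 rises to a double bond and C2-C6 rises to a double bond. C7-C2 drops to a single bond and C6-C1 drops to a single bond. I commit to that reading.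

The step drawn here, read from left to right, is a [1,5]-sigmatropic shift of a boryl group around a cyclopentadiene ring. The two sides of this step are mirror images of one molecule, which a drawing without stereo marks does not show: the step is degenerate.

Structures give me no height, so I turn to the calculation. I fix my yardsticks now. Energies are given in electronic energy at B3LYP-D3(BJ)/def2-SVP in the gas phase and a barrier is counted from the minimum at the reactant end of the path, unless something else is named. For the bonds, bond orders are Wiberg bond orders in the IAO basis.

I watch B9 with its two ring carbons, C4 and C7. 26% of the way along the stretch of the path in which the bonds change, the electronic energy at B3LYP-D3(BJ)/def2-SVP in the gas phase lies 6.8 kcal/mol above the minimum at the reactant end of the path; B9-C7 measures 2.09 Å (bond order 0.17), B9-C4 measures 1.60 Å (0.81).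

Where does the transition state lie? The transition state comes at 52% of the stretch of the path in which the bonds change. How far have the forming and breaking bonds come there? Early or late is judged here by the bond orders: on average the two forming and breaking bonds have come 50% of their way at the transition state (early under 40%, late over 60%), which makes it central; the place on the way, in per cent of the stretch, is a second measure. How high does it stand? The calculation finds a 13.3 kcal/mol barrier above the minimum at the reactant end of the path, in electronic energy at B3LYP-D3(BJ)/def2-SVP in the gas phase. Beside that figure stands a 14.1 kcal/mol barrier above the minimum at the reactant end of the path, in electronic energy at ωB97M-V/def2-TZVP//B3LYP-D3(BJ)/def2-SVP in the gas phase.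

Now the shape of the whole path. The path has a single stage.

I go on along the path and read B9-C7 and B9-C4 again. 98% of the way along the stretch of the path in which the bonds change, the electronic energy at B3LYP-D3(BJ)/def2-SVP in the gas phase lies 1.8 kcal/mol above the minimum at the reactant end of the path; B9-C7 measures 1.59 Å (bond order 0.86), B9-C4 measures 2.27 Å (0.10).

From the point at 98% of that stretch the energy has 2.7 kcal/mol yet to fall to the minimum at the product end of the path. The calculation gives a -0.9 kcal/mol reaction energy between the minima at the two ends of the path, in electronic energy at B3LYP-D3(BJ)/def2-SVP in the gas phase.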